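`COc1ccc([C:8](=[CH2:2])[CH2:1][O:6][C:3](SC)=[S:4])cc1`

The question is which bonds this step makes and breaks between its labelled atoms, and what margin to keep on a further step of its class. As drawn, C8 carries a benzene ring with a methoxy group para to C8, C1 stands next to C8 and carries the oxygen O6, and C3 bears a methylthio group beside S4 and O6: `COc1ccc([C:8](=[CH2:2])[CH2:1][O:6][C:3](SC)=[S:4])cc1>>COc1ccc([C:8]([CH2:2][S:4][C:3](SC)=[O:6])=[CH2:1])cc1`. As drawn, from left to right, this step is a [3,3] rearrangement of an O-allylic thiono compound to the S-allylic thiolo compound, drawn as one step.

The left-hand molecule is an ester of dithiocarbonic acid. O6 links the methylene carbon C1 to C3, and C3 is doubly bonded to S4 and singly bonded to the sulfur of the methylthio group. C1 is joined by a single bond to C8, and C8 is doubly bonded to the terminal methylene carbon C2. The six atoms S4, C3, O6, C1, C8 and C2 form one open chain.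

In the right-hand molecule, S4 links C2 to C3. C3 is now a carbonyl carbon between two sulfur atoms, doubly bonded to O6, and C8 is doubly bonded to C1 and singly bonded to C2. S4-C2 is the new bond, a carbon-sulfur bond. O6-C1 breaks, and this carbon-oxygen bond is absent from the product. C3-O6 rises to a double bond, and S4-C3 drops to a single bond. C1-C8 rises to a double bond, and C8-C2 drops to a single bond.

One set of geometries, optimised at B3LYP-D3(BJ)/def2-SVP, serves both levels; electronic energies in the gas phase are used throughout; by reaction energy is meant the difference between the reactant and the product, each at its lowest located minimum. From B3LYP-D3(BJ)/def2-SVP to B3LYP-D3(BJ)/def2-TZVP this step's reaction energy goes from -13.1 kcal/mol to -15.3 kcal/mol; that is a shift of -2.2 kcal/mol. Over 367 counted steps of this class, the same change of level shifts the reaction energy by -2.3 kcal/mol in the median, by -2.7 kcal/mol to -1.8 kcal/mol in eight of ten; this step, one of those counted, lies inside that span. As to a further step of the class, take 2.3 kcal/mol off the value at B3LYP-D3(BJ)/def2-SVP, and the result estimates that step's reaction energy at B3LYP-D3(BJ)/def2-TZVP, usually to within 0.5 kcal/mol (how far that span reaches from its median); what the margin covers is the shift's spread among the counted steps, not the error of either level. For this step the rule yields -13.1 kcal/mol less 2.3 kcal/mol, that is -15.4 kcal/mol, against -15.3 kcal/mol at B3LYP-D3(BJ)/def2-TZVP, a gap of 0.1 kcal/mol, inside the margin; if the 2.3 kcal/mol is left out, the gap comes to 2.2 kcal/mol.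

How often such an estimate holds was counted on some computed cases of the class; for further cases it may hold less often.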